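`[H]/N=C\[CH:7]=[O:4].C1[CH2:2][CH:1]1[OH:8]`

Look with me at the ring of atoms in which the bonds change: at the saddle point the six reacting atoms C7, O4, H8, O8, C1 and C2 close a ring. Where do they come from? One molecule is `[H]/N=C\[CH:7]=[O:4]`, with the aldehyde carbon C7 and its oxygen O4. The other is `C1[CH2:2][CH:1]1[OH:8]`, a three-membered carbon ring that carries a hydroxyl group on C1.

Now read the changes off the drawn structures. C2-C7 forms, and H8-O4 forms. C1-C2 breaks, which opens the small carbon ring, and O8-H8 breaks. C1-O8 rises to a double bond, and C7-O4 drops to a single bond. What is left? One open chain, `[H]/N=C\[CH:7]([OH:4])[CH2:2]C[CH:1]=[O:8]`, with a new hydroxyl group on C7 and a new aldehyde at C1.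

You have the step; now you need a height for it, and a height always belongs to a level. For what comes next, the level is B3LYP-D3(BJ)/def2-SVP in the gas phase and the energies are given in electronic energy, unless something else is named; a barrier is counted from the separated molecules. The saddle point and the minima on both sides were optimised at that level, and each of the other levels is a single point on those geometries.

Two questions are open. How many kilocalories does the barrier move when the level changes? And which way?

Take the dispersion term to begin with: at B3LYP-D3(BJ)/def2-SVP, in electronic energy, the D3(BJ) dispersion term lowers the barrier, counted from the separated molecules, by 5.7 kcal/mol. Then you change to the remaining level: set against B3LYP-D3(BJ)/def2-SVP, M06-2X/def2-TZVP//B3LYP-D3(BJ)/def2-SVP raises the barrier, counted from the separated molecules, by 7.1 kcal/mol, both in electronic energy in the gas phase.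

And the barriers themselves? In the calculation, on the geometries optimised at B3LYP-D3(BJ)/def2-SVP, the saddle point's and those of the minima on both sides, the barrier in electronic energy above the separated molecules in the gas phase comes to 19.9 kcal/mol at B3LYP-D3(BJ)/def2-SVP, 25.5 kcal/mol at B3LYP/def2-SVP and 26.9 kcal/mol at M06-2X/def2-TZVP.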